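The forecaster had before it the two drawn molecules, the bonds that change, the method and the medium; it had no energy, no length and no charge from the calculation. The whole step reads `C[C:8]#[N+:7][CH2-:4].CC(=O)[C:3]#[CH:6]>>CC(=O)[C:3]1=[CH:6][C:8](C)=[N:7][CH2:4]1`. In the naming used below, partner A is `[CH2-:4][N+:7]#[C:8]C`, which bears C4, N7 and C8, and partner B is `[CH:6]#[C:3]C(C)=O`, which bears C3 and C6. As drawn, partner A carries a formal negative charge on its methylene carbon C4 and a formal positive charge on N7, with C8 bearing a methyl group. Partner B is an alkyne whose carbon C3 bears an acetyl group and whose carbon C6 bears a hydrogen. Two bonds form, C8-C6 and C4-C3, and they close the ring of the product `CC(=O)C1=CC(C)=NC1`, which counts five atoms.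

From these structures the forecaster reasoned that partner A would hand electron density to partner B. It reasoned that the acetyl group should pull density out of the alkyne, so that the occupied orbital of the one should interact strongly with the empty orbital of the other. The forecaster judged that this pairing should cost only a low barrier. It thought that C8 would carry a large share of the giving orbital and that C6 would carry the largest coefficient of the receiving one. The C8-C6 contact was therefore expected to be the tighter of the two at the saddle point, and the C4-C3 contact was expected to be the longer one. The forecaster argued that a low barrier on a strongly energy-releasing ring closure should place the transition state early, with both new bonds expected to be long still.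

The geometry comes before any energy. At the optimised saddle point the reacting atoms form a ring of five atoms, and the structure has a single imaginary frequency of 211i cm-1. The contact at the methyl-bearing carbon of partner A comes out as a C8-C6 distance of 2.36 Å at the transition state, against a C8-C6 distance of 1.47 Å at the product end of the path. For this contact, the blind forecast of 2.20 Å for C8-C6 at the transition state is 0.16 Å shorter than the calculated value. The methylene end of partner A shows a C4-C3 distance of 2.82 Å, to be set beside a C4-C3 distance of 1.51 Å at the product end of the path. The blind forecast of 2.65 Å for C4-C3 at the transition state is 0.17 Å shorter than the calculated value.

How far has the bonding itself come at this point? A convention is needed here: charges are IAO charges and bond orders are Wiberg bond orders in the IAO basis, at B3LYP-D3(BJ)/def2-SVP. In these terms C8-C6 stands at 18% of its change in bond order at the transition state, and C4-C3 stands at 9% of its change in bond order. The calculation adds that on average the two forming bonds stand at 13% of their change in bond order. As to the place of the saddle point on the path, the blind forecast that the transition state would be early holds: the saddle point is early.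

The frontier orbitals and the flow of charge can be stated next. In the orbital energies, the gap from the HOMO of partner A to the LUMO of partner B at B3LYP-D3(BJ)/def2-SVP, 3.6 eV, is smaller than the gap from the HOMO of partner B to the LUMO of partner A at B3LYP-D3(BJ)/def2-SVP, 7.3 eV. At the same geometry partner A has given up 0.20 e of charge at the transition state.

The energies remain, and their convention is this: barriers are counted from the separated molecules; unless something else is named they are given in electronic energy, in the gas phase, at ωB97M-V/def2-TZVP//B3LYP-D3(BJ)/def2-SVP. The ring closure as a whole has a reaction energy of -101.7 kcal/mol in electronic energy between the separate, relaxed molecules of the two sides at ωB97M-V/def2-TZVP//B3LYP-D3(BJ)/def2-SVP in the gas phase. At the level of the geometry the partners can be taken apart, and the 5.1 kcal/mol of electronic energy to distort partner A, the 3.9 kcal/mol of electronic energy to distort partner B and the electronic interaction energy of -11.6 kcal/mol between them add up to the barrier of -2.6 kcal/mol in electronic energy above the separated molecules at B3LYP-D3(BJ)/def2-SVP in the gas phase. The single-point energy on that geometry yields a 1.2 kcal/mol barrier in electronic energy above the separated molecules at ωB97M-V/def2-TZVP//B3LYP-D3(BJ)/def2-SVP in the gas phase. On the height of this climb, the blind forecast of 6.0 kcal/mol for the barrier in electronic energy above the separated molecules at ωB97M-V/def2-TZVP//B3LYP-D3(BJ)/def2-SVP in the gas phase lies 4.8 kcal/mol over the calculated value.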